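How far does the barrier of this step depend on the kind of calculation, and what do I allow for on a next step of the same sort?

Let us take it from the drawing, `C[C:1](=[O:6])[N:3](C)[CH:9](N)[OH:4]>>C[CH:1]([OH:6])[N:3](C)[C:9](N)=[O:4]`: a methyl group sits on C1, another sits on N3, and an amino group sits on C9. A class here gathers steps in which the same bonds change; in this step a carbon-hydrogen bond forms, a hydrogen-oxygen bond forms, a carbon-hydrogen bond breaks, a hydrogen-oxygen bond breaks, a carbon-oxygen single bond becomes a double bond and a carbon-oxygen double bond becomes a single bond; its fellow members are steps that start from one molecule, from two public data sets, recomputed here. The sorting looks at the changing bonds and at which of them share an atom, at nothing beyond in the molecule; the members hold up to 10 non-hydrogen atoms.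

The reactant is an amide: C1 carries the carbonyl oxygen O6 and is joined to N3, and N3 also bears C9. Besides N3, this C9 carries three substituents: the amino group, the hydrogen H9 and the hydroxyl group made of O4 and H4. Two hydrogens change partners in this step. H9 passes from carbon to carbon: C9-H9 breaks and C1-H9 forms. H4 passes from oxygen to oxygen: O4-H4 breaks and O6-H4 forms. C1-O6 drops to a single bond, and C9-O4 rises to a double bond. At the saddle point six of the seven named atoms form a ring, and the other lies outside it. In the product, C1 bears the methyl group, the former H9 and a hydroxyl group on O6, and C9 is a carbonyl carbon bearing O4 and the amino group.

The geometries come from B3LYP-D3(BJ)/def2-SVP; the barriers, electronic energies in the gas phase, count from the minimum at the reactant end of the path. +0.1 kcal/mol: by so much this step's barrier moves from B3LYP/def2-SVP, 57.9 kcal/mol, to B3LYP-D3(BJ)/def2-SVP, 58.0 kcal/mol. Over 80 steps of the class, computed alike, that change has a median of -0.5 kcal/mol; its middle eight tenths run from -1.2 kcal/mol to +0.1 kcal/mol: this step lies at the upper edge of that span. The class's median move is small, -0.5 kcal/mol, so it is the allowance that counts; take the barrier at B3LYP/def2-SVP of a next step computed alike and add the median of its class; the barrier at B3LYP-D3(BJ)/def2-SVP should lie within 0.7 kcal/mol of that: eight of ten or more of the counted steps lay inside. Taken as it is, this step's barrier at B3LYP/def2-SVP misses the one at B3LYP-D3(BJ)/def2-SVP by 0.1 kcal/mol; the class's median added gives a sum of 57.4 kcal/mol, 0.6 kcal/mol away: within the allowance; for this one step adding the median widens the miss. The 80 steps counted include this step.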